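`C[N-:6][N+:3]#[C:1]C(F)(F)F.COC(=O)[CH:9]=[CH2:4]>>COC(=O)[C@H:9]1[N:6](C)[N:3]=[C:1](C(F)(F)F)[CH2:4]1`

`C[N-:6][N+:3]#[C:1]C(F)(F)F.C[CH:9]=[CH2:4]>>C[N:6]1[N:3]=[C:1](C(F)(F)F)[CH2:4][C@@H:9]1C`

The pair shown is made of two reactions of a single class: each time, from left to right as drawn, a 1,3-dipolar cycloaddition of a nitrile imine to an alkene.

Both reactions share one left-hand partner, a chain of C1, N3 and N6 in which C1 bears a trifluoromethyl group and N6 a methyl group, with a formal positive charge on N3 and a formal negative charge on N6. Beside it stands an alkene, with a C4-C9 double bond and C4 as its methylene end. The right-hand side of each reaction is a single molecule, a five-membered ring of N6, N3, C1, C4 and C9. This ring has two bonds that the left-hand side lacks, C1-C4 and N6-C9. C4-C9 drops to a single bond. C1-N3, triple on the left-hand side, is double on the right-hand side, and the formal charges on N3 and N6 are gone. Neither reaction separates two atoms that are bonded on its left-hand side. The one group that is changed is the substituent on C9: methoxycarbonyl in the methoxycarbonyl member, methyl in the methyl member. On both sides it sits directly on C9, an atom whose bonds change: on the left-hand side at the substituted end of the alkene, on the right-hand side on the ring carbon bonded to N6 and C4.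

The reaction energies compared are electronic ones, for the gas phase; reactants and products keep the structures optimised at B3LYP-D3(BJ)/def2-SVP, at whichever level their energy is computed; right-hand side less left-hand side, taken between the separate, relaxed molecules of the two sides: that is either member's reaction energy; lower means more negative or less positive, and a lower member is named only where the two differ by more than 1.0 kcal/mol.

The methoxycarbonyl member's reaction energy at B3LYP-D3(BJ)/def2-SVP amounts to -68.5 kcal/mol, the methyl member's to -71.5 kcal/mol: the methyl member is lower in reaction energy by 3.0 kcal/mol.

For the reaction energy at ωB97M-V/def2-TZVP the calculation returns -72.2 kcal/mol for the methoxycarbonyl member and -75.7 kcal/mol for the methyl member, so that the methyl member lies 3.5 kcal/mol lower.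

The methyl member's reaction energy less the methoxycarbonyl member's equals the energy of an exchange on paper, in which the methyl member's reaction runs forwards and the methoxycarbonyl member's backwards.

As the level changes, the methoxycarbonyl member's reaction energy shifts by -3.7 kcal/mol, the methyl member's by -4.2 kcal/mol; the difference between the two changes by 0.5 kcal/mol, from -3.0 kcal/mol to -3.5 kcal/mol.

The count for this class covers 178 pairs built from 213 reactions: a pair's difference changes by a median of 0.6 kcal/mol, against 5.2 kcal/mol for a reaction energy alone, both as sizes; in eight pairs out of ten the change is 1.0 kcal/mol or less; ranking is possible at B3LYP-D3(BJ)/def2-SVP for 123 pairs: at ωB97M-V/def2-TZVP the ranking comes out the same in 103, opposite in 3, too close to call in 17; this pair was itself counted for the class.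

If a pair is a new one of this class, carry the difference at B3LYP-D3(BJ)/def2-SVP over unchanged; eight times out of ten the difference at ωB97M-V/def2-TZVP lies within 1.0 kcal/mol of that; of the 123 ranked pairs the ranking survives in 103; single reaction energies are shifted at least twice as much, 5.2 kcal/mol against 0.6 kcal/mol in the median; whether either level is right in itself, these counts do not say.

This pair: a change of 0.5 kcal/mol in the difference, within the 1.0 kcal/mol that covers eight pairs in ten; and the methyl member keeps the lower reaction energy from B3LYP-D3(BJ)/def2-SVP to ωB97M-V/def2-TZVP.

How often such an estimate holds was counted on some computed cases of the class; for further cases it may hold less often.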